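The ylide `C/[N+:1]([CH2-:8])=[CH:6]\c1ccccc1` has a methyl group on N1, a phenyl ring on C6 and a bare methylene end at C8. It is drawn with a double bond between N1 and C6, the positive charge on N1 and the negative charge on C8. The alkyne `FC[C:7]#[CH:5]` has a fluoromethyl group on C7 and a hydrogen on C5. Each molecule thus brings one substituted reacting carbon, C6 in the ylide and C7 in the alkyne, and one unsubstituted reacting carbon, C8 in the ylide and C5 in the alkyne.

Which bonds must form? Two new carbon-carbon bonds have to join the ends of the ylide to the ends of the alkyne, and there are two ways of pairing them. In the substituted carbon at substituted carbon path, C6 meets C7 and C8 meets C5: `C/[N+:1]([CH2-:8])=[CH:6]\c1ccccc1.FC[C:7]#[CH:5]>>C[N:1]1[CH2:8][CH:5]=[C:7](CF)[C@H:6]1c1ccccc1`. In the substituted carbon at unsubstituted carbon path, C6 meets C5 and C8 meets C7: `C/[N+:1]([CH2-:8])=[CH:6]\c1ccccc1.FC[C:7]#[CH:5]>>C[N:1]1[CH2:8][C:7](CF)=[CH:5][C@@H:6]1c1ccccc1`. Each product is a five-membered ring of N1, C8, C5, C7 and C6. In each of them C6-N1 drops to a single bond, and the carbon-carbon triple bond of the alkyne is drawn as a double bond. The products differ in the place of the fluoromethyl group. In `C[N:1]1[CH2:8][CH:5]=[C:7](CF)[C@H:6]1c1ccccc1` it stands on C7, next to the phenyl-bearing C6, and in `C[N:1]1[CH2:8][C:7](CF)=[CH:5][C@@H:6]1c1ccccc1` it stands on C7, next to C8.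

Which pairing might the structures point to? The forecaster pictured the ylide as the supplier of the filled orbital and the alkyne as the supplier of the empty one. It reasoned, probably mistakenly, that the phenyl ring would enlarge the coefficient at C6 in the filled orbital; a conjugated phenyl tends instead to shrink that coefficient by spreading the orbital into the ring. The forecaster reasoned that the fluoromethyl group on C7 would put the larger coefficient of the empty orbital on C5. The forecaster argued that joining C6 to C5 would, on its premises, give the better orbital match and would keep the two substituted centres apart. It reasoned that joining C6 to C7 would pair the two smaller coefficients (a mistake on its own premises, which give C6 a larger coefficient and C7 a smaller one) and that this would bring the phenyl and fluoromethyl groups into contact in the transition structure. The forecaster expected that the substituted carbon at unsubstituted carbon path would have the lower barrier.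

What follows is electronic energy at ωB97M-V/def2-TZVP on geometries from B3LYP-D3(BJ)/def2-SVP in the gas phase, with each barrier counted from the separated molecules, wherever nothing else is named. The blind forecast that the substituted carbon at unsubstituted carbon path would have the lower barrier does not hold: the barrier in electronic energy above the separated molecules at ωB97M-V/def2-TZVP//B3LYP-D3(BJ)/def2-SVP in the gas phase on the substituted carbon at unsubstituted carbon path, -4.2 kcal/mol, and that on the substituted carbon at substituted carbon path, -4.2 kcal/mol, are about the same.

What do the two transition states look like? In each of them the reacting atoms form a ring of five atoms, and the next question is how far the forming bonds have come. The bond orders are of Wiberg's kind, in the IAO basis, at B3LYP-D3(BJ)/def2-SVP. Take the path that joins C6 to C7: there C6-C7 has covered 13% of the way to its product bond order at the transition state of the substituted carbon at substituted carbon path, and C8-C5 has covered 18% of the way to its product bond order. On average the two forming bonds stand at 15% of their change in bond order. The rival path joins C6 to C5, and it has its own pair of forming bonds: C6-C5 has covered 17% of the way to its product bond order at the transition state of the substituted carbon at unsubstituted carbon path, and C8-C7 has covered 16% of the way to its product bond order. On average the two forming bonds stand at 16% of their change in bond order.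

Now the two barriers, both counted from the same separated molecules. The barrier in electronic energy above the separated molecules at ωB97M-V/def2-TZVP//B3LYP-D3(BJ)/def2-SVP in the gas phase of the substituted carbon at substituted carbon path and that of the substituted carbon at unsubstituted carbon path lie 0.0 kcal/mol apart, which counts as about the same. The substituted carbon at substituted carbon path and the substituted carbon at unsubstituted carbon path lie too close to name a winner.

Where do the two saddle points stand along the way from reactants to products? The transition state is early in both paths. Set side by side, the two structures can be compared on the share of bond change reached. The mean share of their change in bond order that the two forming bonds have made at the transition state of the substituted carbon at unsubstituted carbon path, 16%, and that at the transition state of the substituted carbon at substituted carbon path, 15%, are about the same.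

The balance between the two forming bonds is a separate question, and the calculation expresses it as a synchronicity. The synchronicity at the transition state of the substituted carbon at unsubstituted carbon path, 0.96, is larger than that at the transition state of the substituted carbon at substituted carbon path, 0.82. For the pair C6-C5 and C8-C7 alone, at the transition state of the substituted carbon at unsubstituted carbon path, C6-C5 and C8-C7 are about equally far along.

What of the two ends of the paths, the rings drawn above? The reaction energy in electronic energy between the separate, relaxed molecules of the two sides at ωB97M-V/def2-TZVP//B3LYP-D3(BJ)/def2-SVP in the gas phase on the substituted carbon at substituted carbon path, -92.6 kcal/mol, is lower than that on the substituted carbon at unsubstituted carbon path, -91.4 kcal/mol.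

A second pair of barriers comes from the geometry calculation itself. The barrier in electronic energy above the separated molecules at B3LYP-D3(BJ)/def2-SVP in the gas phase on the substituted carbon at unsubstituted carbon path, -5.3 kcal/mol, and that on the substituted carbon at substituted carbon path, -6.1 kcal/mol, are about the same.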